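`Br[C:9]#[N+:8][O-:7].CS[C:2]1=[CH:1]C(=O)CCC1`

The ring in which the bonds change holds five reacting atoms: C9, N8 and O7 of `Br[C:9]#[N+:8][O-:7]`, and C1 and C2 of `CS[C:2]1=[CH:1]C(=O)CCC1`. The reaction as drawn is `Br[C:9]#[N+:8][O-:7].CS[C:2]1=[CH:1]C(=O)CCC1>>CS[C@:2]12CCCC(=O)[C@H:1]1[C:9](Br)=[N:8][O:7]2`.

In the left partner, C9 carries the bromine and is joined by a triple bond to N8, and N8 carries O7, with a formal positive charge on N8 and a formal negative charge on O7. C9, N8 and O7 make a chain of three atoms. In the right partner, C1 and C2 are the two ends of the double bond of a six-membered ring; C2 carries the methylthio group, and C1 is bonded to the ketone carbon of that ring.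

As drawn, from left to right, this step is a 1,3-dipolar cycloaddition of a nitrile oxide to an alkene.

Two bonds form, C9-C1 and O7-C2, and each joins one end of the chain to one end of the double bond. In the drawn product a new ring runs through C9, N8, O7, C2 and C1, and it shares C1-C2 with the six-membered ring. C1-C2 drops to a single bond. C9-N8 is drawn triple on the left and double on the right. As drawn, the bromine stays on C9, the methylthio group stays on C2, and the ketone stays in its place.

The setting, unless another is named: electronic energy, B3LYP-D3(BJ)/def2-SVP, the gas phase, with a barrier measured from the complex of the two partners. The charges are IAO charges and the bond orders are of Wiberg's kind, in the IAO basis.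

In the calculation the pairs to watch are C9-C1 and O7-C2: at 2% of the stretch of the path in which the bonds change, the electronic energy at B3LYP-D3(BJ)/def2-SVP in the gas phase is 7.2 kcal/mol above the complex of the two partners, with C9-C1 at 2.55 Å (bond order 0.06), O7-C2 at 2.68 Å (0.05).

Where along this stretch does the transition state lie? The transition state comes at 26% of the stretch of the path in which the bonds change. Judged by how far the bond changes have come at the transition state, 23% on average (under 40% early, over 60% late), the transition state is early; the per cent of the stretch says where it lies on the way, which is another measure.

How high is it? The climb to it comes out as a barrier of 11.6 kcal/mol at B3LYP-D3(BJ)/def2-SVP in the gas phase, in electronic energy, above the complex of the two partners. Beside that stands a barrier of 14.4 kcal/mol at ωB97M-V/def2-TZVP//B3LYP-D3(BJ)/def2-SVP in the gas phase, in electronic energy, above the complex of the two partners.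

The two new bonds join different pairs of atoms, C9 with C1 and O7 with C2. Do they change together, or one after the other? Along the path C9-C1 changes before O7-C2. C9-C1 reaches half of its change at 39% of the stretch of the path in which the bonds change, and O7-C2 reaches half of its change at 61% of that stretch. The path has a single stage.

Look again at C9 and C1, and at O7 and C2: at 52% of the stretch of the path in which the bonds change, the electronic energy at B3LYP-D3(BJ)/def2-SVP in the gas phase is 2.2 kcal/mol above the complex of the two partners, with C9-C1 at 1.83 Å (bond order 0.69), O7-C2 at 2.23 Å (0.38).

The path goes on beyond the point at 52% of that stretch: the energy there is still 35.9 kcal/mol above the minimum at the product end of the path. Over the whole path the calculation gives a -33.7 kcal/mol reaction energy at B3LYP-D3(BJ)/def2-SVP in the gas phase, in electronic energy, between the minima at the two ends of the path. On the same geometries the more reliable ωB97M-V/def2-TZVP gives this step a reaction energy of -44.4 kcal/mol.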